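`Br[C:8]#[N+:3][O-:2].COC[CH:9]=[CH2:7]`

The question is what a bromo group in place of hydrogen on C8 does to the barrier when the nitrile oxides `[O-:2][N+:3]#[C:8]Br` and `[CH:8]#[N+:3][O-:2]` add to the alkene `[CH2:7]=[CH:9]COC`. In the bromo member C8 carries bromine, and in the hydrogen member it carries hydrogen. The group therefore sits directly on a reacting atom. In the dipole, N3 stands between C8 and O2. In the alkene, C7 is the terminal methylene carbon and C9 is the carbon that carries the methoxymethyl group. Two bonds form, C8-C7 and O2-C9, and they close a ring of five atoms made up of O2, N3, C8, C7 and C9. C7-C9 drops to a single bond, and C8-N3 drops to a double bond.

The forecaster reasoned that bromine would act on the dipole in two opposite directions. Its inductive pull should lower the frontier orbitals of the dipole, and that should make it a better electrophile toward the alkene. Lone-pair donation from bromine into the carbon-nitrogen triple bond should stabilise the linear dipole. Bromine should also disfavour the bending of the carbon-nitrogen-oxygen unit that a cyclic transition state would need. The forecaster judged that these costs would slightly exceed the gain. The forecaster expected the hydrogen member to have the lower barrier. It guessed a definite gap in that member's favour.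

Barriers are counted from the separated molecules; unless something else is named they are given in electronic energy, in the gas phase, at ωB97M-V/def2-TZVP//B3LYP-D3(BJ)/def2-SVP. The blind forecast that the hydrogen member would have the lower barrier does not hold: the barrier in electronic energy above the separated molecules at ωB97M-V/def2-TZVP//B3LYP-D3(BJ)/def2-SVP in the gas phase for the hydrogen member, 14.0 kcal/mol, is higher than that for the bromo member, 9.9 kcal/mol. As for the size of the gap, the blind forecast of 1.8 kcal/mol for the gap by which the hydrogen member would lie below the other, both barriers taken in electronic energy above the separated molecules at ωB97M-V/def2-TZVP//B3LYP-D3(BJ)/def2-SVP in the gas phase, came out 5.9 kcal/mol too large. In the calculation, with bromine on C8 in place of hydrogen, the barrier in electronic energy above the separated molecules at ωB97M-V/def2-TZVP//B3LYP-D3(BJ)/def2-SVP in the gas phase of the bromo member lies 4.1 kcal/mol below that of the hydrogen member.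

Now the two transition states. Bromine sits on C8, one end of the forming bond C8-C7. The reading begins with that bond. C8-C7 at the transition state of the hydrogen member, 2.20 Å, is shorter than that bond at the transition state of the bromo member, 2.28 Å. The other forming bond, O2-C9, joins the oxygen of the dipole to the alkene carbon that carries the methoxymethyl group. O2-C9 at the transition state of the hydrogen member, 2.39 Å, is shorter than that bond at the transition state of the bromo member, 2.43 Å.

The next point is how far the bonds have come at the saddle point. Bond orders are Wiberg bond orders in the IAO basis, at B3LYP-D3(BJ)/def2-SVP. The two members are about the same in the mean share of their change in bond order that the two forming bonds have made and the synchronicity, all at the transition state. On the position of the saddle point along the path, the transition state is early in both members.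

Where the step ends comes next. The products are `COC[C@@H]1CC(Br)=NO1` and `COC[C@@H]1CC=NO1`, each holding the five-membered ring. The reaction energy in electronic energy between the separate, relaxed molecules of the two sides at ωB97M-V/def2-TZVP//B3LYP-D3(BJ)/def2-SVP in the gas phase for the hydrogen member, -51.3 kcal/mol, is higher than that for the bromo member, -60.7 kcal/mol. One further comparison of the two barriers remains. The barrier in electronic energy above the separated molecules at B3LYP-D3(BJ)/def2-SVP in the gas phase for the hydrogen member, 9.6 kcal/mol, is higher than that for the bromo member, 5.2 kcal/mol.

And the C8-C7 distance at the transition state: does it go along with the barrier here?

In this pair the lower barrier in electronic energy above the separated molecules at ωB97M-V/def2-TZVP//B3LYP-D3(BJ)/def2-SVP in the gas phase goes with the longer C8-C7 distance at the transition state.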